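`CS(=O)(=O)Nc1cc2c(cc1Sc1ccncc1)[C:7](=[O:3])CC2.[IrH+:4]<-1<-2<-3<-4<-5(<-[cH]6[cH]5[cH-]4[cH]2[cH]63)[N:6](S(c2ccc(cc2)C)(=O)=O)CC[NH2:5]1`

A: The sulfur bridge to the pyridine ring and the methanesulfonamide on the benzene ring stay untouched on both sides of the step, and the tosyl group stays on N6.

B: The ketone, an indanone with C7 as its carbonyl carbon, meets an iridium hydride complex: `CS(=O)(=O)Nc1cc2c(cc1Sc1ccncc1)[C:7](=[O:3])CC2.[IrH+:4]<-1<-2<-3<-4<-5(<-[cH]6[cH]5[cH-]4[cH]2[cH]63)[N:6](S(c2ccc(cc2)C)(=O)=O)CC[NH2:5]1>>CS(=O)(=O)Nc1cc2c(cc1Sc1ccncc1)[C@H:7]([OH:3])CC2.[Ir+:4]<-1<-2<-3<-45(<-[cH]6[cH]1[cH]2[cH]4[cH-]63)[N:6](CC[NH:5]5)S(=O)(c1ccc(C)cc1)=O`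

A: The change drawn is a transfer of two hydrogens, one from iridium and one from nitrogen, to a carbonyl group.

B: In the drawing C7-H4 and O3-H5 form, and Ir4-H4 and N5-H5 break. On the metal side, Ir4 holds H4 and the nitrogens N5 and N6, and H5 sits on N5. In the starting complex Ir4 carries cyclopentadienyl and a tosylated ethylenediamine. The whole is neutral, as the charges drawn on the metal and on its ring cancel.

A: The origin of both geometries and energies is OrbMol v2, which is a neural network potential.

B: The two drawn molecules lie together as one complex at the start and at the end. This is a single step of the cycle, from a complex taken as formed.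

A: In the arrangement computed, the aromatic ring on C7 points away from the ring ligand of Ir4.

B: The forecaster was given the structures, the type of step, the method and a remark on the start, but no number. The forecaster took H4 on Ir4 as a hydride and H5 on N5 as an acidic proton, and it let O3 accept a hydrogen bond from N5-H5, which brought C7 within reach of H4 while the ketone stayed off the metal. It pictured one concerted but uneven transfer, the hydride leading from the electron-rich metal and the proton following as negative charge gathered on O3. It judged that the tosyl group drew electron density from the metal and made H4 a little less hydridic, yet mistakenly held that the group helped the product, where the metal was electron-poor; such a metal is helped by donation, not withdrawal. It took C7 for a middling electrophile, as the aryl ring donated into the carbonyl, the sulfonamide and thioether only partly offset that, and losing this donation added to the barrier. It settled on a modest barrier from the hydrogen-bonded start, giving no credit for an edge-to-face attraction. It judged the trade of a carbonyl and a metal hydride for an alcohol and an unsaturated metal fragment to be slightly uphill, with nitrogen donation and a kept hydrogen bond from the new hydroxyl paying back part of the cost. At the transition state it pictured a stretched Ir4-H4 and a C7-H4 still long.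

A: And the calculation?

B: OrbMol v2 approximates ωB97M-V/def2-TZVPD; a small network taught at that level on like steps corrected its electronic energies.

A: Zero-point energy is missing from the electronic energies, while a hydrogen moves in this step.

B: Numbers mean gas-phase electronic energy, measured from the starting minimum. The path passes through a saddle point 32.6 kcal/mol above the start. One arrangement and conformer of the partners was followed, and a lower one may exist. For the barrier the guess came to 9.0 kcal/mol, 23.6 kcal/mol too low. The end lies 17.9 kcal/mol above the start. The guess of 3.0 kcal/mol for the end minus the start ended up 14.9 kcal/mol too low.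

A: Where is the hydride at the top of the path?

B: The hydride still bridges metal and carbon at the saddle point, nearer to carbon, while the proton is on the move. Before the step Ir4-H4 is 1.58 Å, at the transition state 1.80 Å. For Ir4-H4 in the transition structure the forecast stood at 1.71 Å, 0.09 Å too short. C7-H4 is 1.27 Å in the transition structure and 1.10 Å after the step. The forecast of 1.55 Å for C7-H4 at the saddle ended up 0.28 Å too long. The angle Ir4-H4-C7 measures 147° at the transition state.

A: And the proton on N5?

B: Before the step N5-H5 is 1.02 Å, at the saddle point 1.28 Å. O3-H5 is 0.96 Å after the step. The saddle-point length of O3-H5 is left out, as the method fixes it less well.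

A: What becomes of the carbonyl and of the nitrogens on the metal?

B: O3-C7 moves from 1.22 Å through 1.31 Å in the transition structure to 1.42 Å. Ir4-N5 passes from 2.13 Å through 2.07 Å at the saddle to 1.91 Å. Ir4-N6 moves from 2.10 Å through 2.07 Å at the saddle to 2.03 Å.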